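Reading the groups off `CO[c:3]1[cH:9][cH:4]o[cH:6]1.C[N:8]=[O:7]>>CO[C:3]1=[CH:9][C@H:4]2O[C@@H:6]1[O:7][N:8]2C`: a methoxy group sits on C3, a methyl group sits on N8, and C4, C6 and C9 each carry one hydrogen. The step drawn here, read from left to right, is a hetero-Diels-Alder reaction of a diene with a heterodienophile.

The diene is `CO[c:3]1[cH:9][cH:4]o[cH:6]1`, a furan: a ring of five atoms, with the ring oxygen joined to C4 and C6. Its two drawn double bonds are C4-C9 and C3-C6, linked by the single bond C9-C3. The diene ends are therefore C4 and C6, the two carbons on either side of the ring oxygen. C3 and C9 are the inner carbons. The methoxy group on C3 stands directly next to the end C6, while C4 has the unsubstituted C9 as its neighbour. The heterodienophile is `C[N:8]=[O:7]`, nitrosomethane. Its two reacting atoms are N8 and O7, joined by a double bond; N8 bears the methyl group, and O7 bears nothing further.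

Two bonds form: C4-N8 and C6-O7. The nitrogen end goes to C4, and the oxygen end goes to C6, the carbon beside the methoxy-bearing C3. C9-C3 rises to a double bond. C4-C9 and C3-C6 each drop to a single bond, and N8-O7 drops to a single bond as well. At the saddle point the reacting atoms C3, C9, C4, N8, O7 and C6 form a ring of six atoms, and the transition state is endo.

What is new in `CO[C:3]1=[CH:9][C@H:4]2O[C@@H:6]1[O:7][N:8]2C` is the bridge: the N8-O7 unit spans C4 and C6, alongside the ring oxygen. Each of those two carbons now bears a hydrogen, the ring oxygen and one new heteroatom, and the methoxy group stands on the one double bond left, C9-C3.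

Counted from the separated molecules: electronic energies, gas phase, geometries from B3LYP-D3(BJ)/def2-SVP throughout. This step's barrier is 14.0 kcal/mol at B3LYP-D3(BJ)/def2-SVP and 18.9 kcal/mol at ωB97M-V/def2-TZVP: it moves by +4.9 kcal/mol. Its class, 638 steps computed alike, has a median of +5.2 kcal/mol for that change, with eight of ten from +1.3 kcal/mol to +9.4 kcal/mol: this step lies inside that span. Add the class's median to a barrier at B3LYP-D3(BJ)/def2-SVP: in eight of ten or more of these steps the sum lay within 4.2 kcal/mol of the barrier at ωB97M-V/def2-TZVP; on a next step of the class allow for as much. Held against this step: the sum, 19.2 kcal/mol, lies 0.3 kcal/mol from the barrier at ωB97M-V/def2-TZVP, 18.9 kcal/mol: inside the allowance.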